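In `C1CC1[N+:8](=[CH2:6])[O-:5].COC(=O)[C:2]#[N:3]>>COC(=O)[C:2]1=[N:3][CH2:6][N:8](C2CC2)[O:5]1`, a cyclopropyl group sits on N8 of the nitrone and two hydrogens sit on C6, while an ester group, a methyl ester joined through its carbonyl carbon, sits on C2 of the nitrile and N3 stands at the end of that molecule, bonded to C2 alone. The step drawn here, read from left to right, is a 1,3-dipolar cycloaddition of a nitrone to a nitrile. The left side holds two molecules. The nitrone `[CH2:6]=[N+:8]([O-:5])C1CC1` is a three-atom chain: C6 is a methylene end double-bonded to N8, N8 carries the formal positive charge, and O5, attached to N8, carries the formal negative charge. The nitrile `COC(=O)[C:2]#[N:3]` has a triple bond between C2 and N3. The right side holds one molecule, `COC(=O)[C:2]1=[N:3][CH2:6][N:8](C2CC2)[O:5]1`, with a five-membered ring that runs C2, N3, C6, N8, O5 and back to C2, and with no formal charges. Two bonds are new there: C6-N3 joins the methylene end of the nitrone to the nitrile nitrogen, and O5-C2 joins the nitrone oxygen to the nitrile carbon. The drawing shows no bond gone. C6-N8 drops to a single bond, and N3-C2 is a double bond in the ring. By reaction energy is meant the difference between the separate, relaxed molecules of the two sides; only the level of the energy changes: the geometries are those of B3LYP-D3(BJ)/def2-SVP; the energies are electronic, in the gas phase. The reaction energy of this step is -24.3 kcal/mol at B3LYP/def2-SVP, -28.7 kcal/mol at B3LYP-D3(BJ)/def2-SVP, a shift of -4.4 kcal/mol. Among the 67 steps counted for this class, the median shift is -5.8 kcal/mol and eight of ten fall between -6.9 kcal/mol and -4.8 kcal/mol; this step is among those counted and lies over that span. For a further step of this class, the class's rule gives its reaction energy at B3LYP-D3(BJ)/def2-SVP as the one at B3LYP/def2-SVP less 5.8 kcal/mol, allowing 1.1 kcal/mol, that span's farthest reach from its median; such a margin covers the move from one level to the other and says nothing of the error left at the second. Applied to this step, the rule turns -24.3 kcal/mol into -30.1 kcal/mol (less 5.8 kcal/mol); the value computed at B3LYP-D3(BJ)/def2-SVP is -28.7 kcal/mol; the difference, 1.4 kcal/mol, is outside the margin.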